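The forecaster in this case worked from the structures alone: it saw the bonds that change, the level and the medium, and it saw no number of the calculation. The step as drawn is `CC[C:1](C1CC1)=[O+:4][BH3-:5]>>CC[C@@H:1](C1CC1)[O:4][BH2:5]`. As drawn, from left to right, this step is a hydride shift from boron to carbon in the Lewis adduct of a borane and a carbonyl compound. On the left, O4 carries a formal positive charge and is bound to B5, which carries a formal negative charge and three hydrogens, H5 among them. C1 bears an ethyl group and a cyclopropyl group and is doubly bonded to O4. On the right, the former H5 is bonded to C1, B5 keeps its two other hydrogens, and C1-O4 drops to a single bond.

The forecaster reasoned that the ethyl and cyclopropyl groups should both release electrons toward C1 and make it a somewhat poorer target for the hydride. It thought the cyclopropyl group in particular should lower the electrophilicity of that carbon and raise the barrier a little. It judged that delivery from a borane already bound to the oxygen should count for more, with no partners that would need to be brought together. The forecaster inferred a number for the barrier from this balance. It expected a clearly exothermic step, since a strong new bond to carbon and a much strengthened link between boron and oxygen should both be gained. It reasoned that such a step should reach its transition state early. It inferred a distance for B5-H5 and a distance for H5-C1 at that point.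

The barrier is the first quantity to examine. Energies are given in electronic energy at ωB97M-V/def2-TZVP//B3LYP-D3(BJ)/def2-SVP in the gas phase, unless something else is named, and a barrier is counted from the reactant at its lowest located minimum. For this step the calculation gives a 13.4 kcal/mol barrier in electronic energy above the reactant at its lowest located minimum at ωB97M-V/def2-TZVP//B3LYP-D3(BJ)/def2-SVP in the gas phase. The blind forecast of 15.0 kcal/mol for the barrier in electronic energy above the reactant at its lowest located minimum at ωB97M-V/def2-TZVP//B3LYP-D3(BJ)/def2-SVP in the gas phase came out 1.6 kcal/mol too high, which counts as a hit. Across the whole step the calculation finds a reaction energy of -30.2 kcal/mol in electronic energy between the separate, relaxed molecules of the two sides at ωB97M-V/def2-TZVP//B3LYP-D3(BJ)/def2-SVP in the gas phase.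

Attention now turns to the two bonds that carry the migrating hydrogen. In the optimised structure of the saddle point, the new bond shows H5-C1 at 1.97 Å at the transition state. The forecast of 1.55 Å for H5-C1 came out 0.42 Å too short. The path finishes with H5-C1 at 1.11 Å at the product end of the path. The bond that breaks runs from B5-H5 at 1.22 Å at the reactant end of the path to B5-H5 at 1.25 Å at the transition state. The forecast of 1.34 Å for B5-H5 came out 0.09 Å too long, which counts as a hit.

One vibration describes the passage over the saddle point, which has a single imaginary frequency of 276i cm-1. In that mode, H5-C1 makes up 99% of the stretching of the two forming and breaking bonds in the imaginary mode, and B5-H5 makes up 1% of the stretching of the two forming and breaking bonds in the imaginary mode. For the course of the step, the path runs in one stage.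

The remaining question is where the saddle point lies between the two ends of the path, and the electronic structure speaks to it. Here by bond order is meant the Wiberg bond order in the IAO basis, by charge the IAO charge, at B3LYP-D3(BJ)/def2-SVP. For boron the calculation sets -0.27 e on B5 at the reactant end of the path beside -0.20 e on B5 at the transition state. The migrating hydrogen shows -0.05 e on H5 at the reactant end of the path and then -0.02 e on H5 at the transition state. The carbon that receives it shows 0.40 e on C1 at the reactant end of the path and then 0.44 e on C1 at the transition state. The two bonds to the hydrogen have a bond order of 0.09 for H5-C1 and a bond order of 0.83 for B5-H5. The two bonds to oxygen have a bond order of 1.34 for C1-O4 and a bond order of 0.61 for B5-O4. H5-C1 has covered 9% of the way to its product bond order, and B5-H5 has covered 14% of the way to its product bond order. The two forming and breaking bonds have made 12% of their change in bond order on average, with a synchronicity of 0.78 at the transition state. The blind forecast that the transition state would be early holds: the saddle point is early.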